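`CO[B:1](OC)[C@H:9]1[CH:3]=[CH:4][CH:5]=[C:7]1F>>CO[B:1](OC)[C@@H:3]1[CH:9]=[C:7](F)[CH:5]=[CH:4]1`

`CO[B:1](OC)[C@H:9]1[CH:3]=[CH:4][CH:5]=[C:7]1c1ccncc1>>CO[B:1](OC)[C@@H:3]1[CH:9]=[C:7](c2ccncc2)[CH:5]=[CH:4]1`

Taken from left to right as drawn, the one reaction is a [1,5]-sigmatropic shift of a boryl group around a cyclopentadiene ring and so is the other.

The fluoro member and the 4-pyridyl member differ at one position: C7 bears a fluorine atom in the fluoro member and a 4-pyridyl group in the 4-pyridyl member. On the left-hand side of each reaction stands a five-membered carbon ring whose atoms run C9, C3, C4, C5, C7 and back to C9. C9 is the saturated ring carbon; it carries one hydrogen and the boron atom B1, which also bears two methoxy groups. On the right-hand side C3 is the saturated ring carbon, carrying B1 and one hydrogen. In both members B1-C3 forms and B1-C9 breaks. C9-C7 rises to a double bond, and C4-C5 rises to a double bond. C3-C4 drops to a single bond, and C5-C7 drops to a single bond. The changed group sits on C7 on both sides. C7 holds neither of the two boron-carbon bonds that change; it is bonded directly to C9, the atom that gives up B1, and one ring atom, C9, stands between it and C3, the atom that takes up B1. C7 is itself an end of C9-C7 and of C5-C7, so the group sits on an atom whose ring bonds change.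

The reaction energies compared are electronic ones, for the gas phase; which member has the lower, that is the more negative, reaction energy is said only for differences above 1.0 kcal/mol; right-hand side less left-hand side, taken between the reactant and the product, each at its lowest located minimum: that is either member's reaction energy; at neither level is a structure relaxed again: reactants and products stand as optimised at B3LYP-D3(BJ)/def2-SVP. The fluoro member's reaction energy at M06-2X/def2-TZVP amounts to -1.9 kcal/mol, the 4-pyridyl member's to 2.5 kcal/mol; the fluoro member's reaction energy is the lower of the two, by 4.4 kcal/mol. At ωB97M-V/def2-TZVP the reaction energy of the fluoro member is -1.7 kcal/mol and that of the 4-pyridyl member 2.4 kcal/mol: the fluoro member is lower in reaction energy by 4.1 kcal/mol. The 4-pyridyl member's reaction energy less the fluoro member's equals the energy of an exchange on paper, in which the 4-pyridyl member's reaction runs forwards and the fluoro member's backwards. Putting ωB97M-V/def2-TZVP in place of M06-2X/def2-TZVP shifts the fluoro member's reaction energy by +0.2 kcal/mol and the 4-pyridyl member's by -0.1 kcal/mol; with its sign, the difference is +4.4 kcal/mol before and +4.1 kcal/mol after the change, 0.3 kcal/mol apart. The count for this class covers 71 pairs built from 53 reactions: a pair's difference changes by a median of 0.2 kcal/mol, against 0.1 kcal/mol for a reaction energy alone, both as sizes; in eight pairs out of ten the change is 0.3 kcal/mol or less; for the 40 pairs that can be ranked at M06-2X/def2-TZVP, the ranking at ωB97M-V/def2-TZVP is the same in 31, reversed in none and too close to call in 9; this pair is part of that count. For one more pair from the class, the difference at ωB97M-V/def2-TZVP can be put equal to the one at M06-2X/def2-TZVP, a rule that is off by 0.3 kcal/mol or less eight times out of ten; the lower member stays the lower in 31 of 40 pairs that can be ranked; for a single reaction energy the median shift, 0.1 kcal/mol, is not above the 0.2 kcal/mol by which a difference changes; the 0.3 kcal/mol reflects how the differences scatter, not how accurate either level is. For this pair the rule is off by 0.3 kcal/mol, a miss within the 0.3 kcal/mol that covers eight pairs in ten; the ranking is the same both times: the fluoro member lies lower at M06-2X/def2-TZVP and at ωB97M-V/def2-TZVP.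

How often such an estimate holds was counted on some computed cases of the class; for further cases it may hold less often.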